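`C[c:11]1[n:6][n:4][cH:10][n:1][n:2]1.CC(C)(C)[C:7]#[CH:9]>>CC(C)(C)[C:7]1=[CH:9][C@@H:10]2[N:4]=[N:6][C@@:11]1(C)[N:2]=[N:1]2`

`C[c:11]1[n:6][n:4][cH:10][n:1][n:2]1.[CH:7]#[CH:9]>>C[C@@:11]12[N:6]=[N:4][C@@H:10]([N:1]=[N:2]1)[CH:9]=[CH:7]2`

The pair shown is made of two reactions of a single class: each time, from left to right as drawn, a Diels-Alder reaction of an azine with an alkyne.

The single change between the two structures is the group on C7: a tert-butyl group in the tert-butyl member, a hydrogen atom in the hydrogen member. The left-hand side of each reaction holds two molecules. One is the six-membered azine ring, with the ring atoms in the order C11, N6, N4, C10, N1, N2; C11 carries a methyl group and C10 a hydrogen atom. The other is an alkyne with a triple bond between C7 and C9. The right-hand side of each reaction holds one bicyclic molecule, in which C10 and C11 are the bridgeheads, linked by three two-atom bridges: C9 and C7, N4 and N6, N1 and N2. The same two bonds are new in both members, C11-C7 and C10-C9, and no pair of bonded atoms comes apart. C7-C9 is a triple bond on the left-hand side and a double bond on the right-hand side. On the right-hand side, N2-N1 and N6-N4 are double bonds, while C11-N2, C11-N6, N1-C10 and N4-C10 are single bonds. On both sides the changed group is bonded directly to C7, an atom of the new bond C11-C7.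

The four reaction energies are computed at B3LYP-D3(BJ)/def2-SVP for the gas phase; the four numbers rest on the structures optimised at B3LYP-D3(BJ)/def2-SVP, on which the harmonic frequencies are computed at the same level; lower means further towards the negative; at 1.0 kcal/mol or less apart, two reaction energies are too close to call; right-hand side less left-hand side, taken between the separate, relaxed molecules of the two sides: that is either member's reaction energy; the zero-point-corrected energy of a molecule is its electronic energy together with what its harmonic vibrations hold at absolute zero.

In electronic energy the tert-butyl member shows a reaction energy of -36.0 kcal/mol, the hydrogen member one of -41.8 kcal/mol, so that the hydrogen member lies 5.8 kcal/mol lower.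

The tert-butyl member's reaction energy in the zero-point-corrected energy amounts to -32.1 kcal/mol, the hydrogen member's to -37.6 kcal/mol; the hydrogen member's reaction energy is the lower of the two, by 5.5 kcal/mol.

Subtracting the tert-butyl member's reaction energy from the hydrogen member's gives the energy of a formal exchange: the hydrogen member's reaction forwards, the tert-butyl member's backwards.

As the kind of energy changes, the tert-butyl member's reaction energy shifts by +3.9 kcal/mol, the hydrogen member's by +4.2 kcal/mol: the difference goes from -5.8 kcal/mol to -5.5 kcal/mol, a change of 0.3 kcal/mol.

Within the class (100 counted pairs from 84 reactions), the median sizes are 3.5 kcal/mol for the shift of a reaction energy and 0.3 kcal/mol for the change of a difference; in eight pairs out of ten the change stays at 0.5 kcal/mol or less; of 82 pairs with a lower member in electronic energy, that member is still the lower in the zero-point-corrected energy in 75, the other one in none, and the call is too close in 7; this pair is one of the pairs counted for the class.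

Looking ahead to the next pair of this class, the difference in electronic energy serves as the estimate in the zero-point-corrected energy, to within 0.5 kcal/mol eight times out of ten; the ranking is kept in 75 of 82 ranked pairs; for a single reaction energy the median shift is 3.5 kcal/mol: at least twice a difference's 0.3 kcal/mol; the counts compare one setting with the other and give no verdict on the harmonic treatment.

For this pair the rule is off by 0.3 kcal/mol, a miss within the 0.5 kcal/mol that covers eight pairs in ten; and the hydrogen member keeps the lower reaction energy from electronic energy to the zero-point-corrected energy.

How often such an estimate holds was counted on some computed cases of the class; for further cases it may hold less often.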